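How high is the barrier when these two molecules join, and how far does that figure differ from one setting to another?

Start with the ring of five reacting atoms at the saddle point of the reaction `Br[C:7]#[N+:4][O-:3].COC(=O)[C:1]#[C:9]C(F)(F)F>>COC(=O)[c:1]1[c:7](Br)[n:4][o:3][c:9]1C(F)(F)F`. Walk round it: C7, N4, O3, C9, C1, and back to C7. Take it slowly, one structure at a time.

Three of those atoms come from `[O-:3][N+:4]#[C:7]Br`. There C7 carries the bromine atom and is triply bonded to N4. N4 bears a formal plus charge and is singly bonded to O3, which bears a formal minus charge. The other two atoms come from `COC(=O)[C:1]#[C:9]C(F)(F)F`, where C1 and C9 share a carbon-carbon triple bond. C1 carries the ester group and C9 carries the trifluoromethyl group.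

Now read the ends. One molecule offers C7 at one end and O3 at the other, with N4 between them. The other offers the two carbons of its triple bond. The labels pair them: C7-C1 forms, and O3-C9 forms in the same step. That makes two new bonds, and the atoms close up into the product `COC(=O)[c:1]1[c:7](Br)[n:4][o:3][c:9]1C(F)(F)F`, which has a five-membered ring as drawn. In that drawing C7-N4 drops to a double bond and C1-C9 drops to a double bond, while N4-O3 is a single bond in both drawings. C7 still carries the bromine atom, C1 the ester group and C9 the trifluoromethyl group. O3 is now bonded to both N4 and C9, and the drawn product carries no formal charge on N4 or O3.

The question now is how high the barrier to this ring closure stands.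

Each number in a solvent rests on single points at the gas-phase geometries, in electronic energy at B3LYP-D3(BJ)/def2-SVP, and is set against the gas phase; the barrier is counted from the complex of the two partners; up to 0.5 kcal/mol counts as about the same.

In the calculation this step carries a barrier of 10.1 kcal/mol in the gas phase.

C7 and O3 are the two ends of `[O-][N+]#CBr` that meet C1 and C9 at that saddle point.

In acetonitrile the conductor-like model raises the barrier by 0.3 kcal/mol and SMD raises it by 0.1 kcal/mol: both count as about the same as in the gas phase.

In toluene the conductor-like model raises the barrier by 0.2 kcal/mol and SMD raises it by 0.2 kcal/mol: both count as about the same as in the gas phase.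

Between the two solvents in the conductor-like model the barrier differs by 0.1 kcal/mol, which counts as about the same.

The charges are IAO charges.

The labelled atoms are C7, N4 and O3 of `[O-:3][N+:4]#[C:7]Br` and C1 and C9 of `COC(=O)[C:1]#[C:9]C(F)(F)F`; at them C7-C1 and O3-C9 form, and the bond order goes down at N4-O3, C7-N4 and C1-C9.

At the transition state the labelled atoms bear 0.21 e less charge, signs aside, than at the reactant end of the path.

Take 100 steps computed alike whose labelled atoms bear over 0.10 e less charge, signs aside, at the transition state: acetonitrile in the conductor-like model lowers the barrier in 31 of them, leaves it about the same in 36 and raises it in 33; this step is among the 36 with about the same barrier; in SMD acetonitrile leaves this step's barrier about the same.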